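The question is what barrier the step `C[C:9](C)=[NH:4].C/[CH:8]=[C:6](/C)N>>C[C:9]1(C)[NH:4][C:6](C)(N)[CH:8]1C` has in two kinds of calculation on one set of geometries, and what that allows for a next step of its kind. The bonds that change in this step: a carbon-carbon bond forms, a carbon-nitrogen bond forms, a carbon-carbon double bond becomes a single bond and a carbon-nitrogen double bond becomes a single bond; the members of its class, steps that start from two molecules, drawn from a public data set and recomputed here, share this pattern. The class takes in which changing bonds share an atom and leaves out all else in a structure; in size the members go up to 10 non-hydrogen atoms.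

Two methyl groups sit on C9, the carbon of the imine `C[C:9](C)=[NH:4]`, and one hydrogen sits on its nitrogen, N4. In the enamine `C/[CH:8]=[C:6](/C)N`, C6 carries a methyl group and an amino group, and C8 carries a methyl group and a hydrogen. Each molecule brings one double bond to the step: C9-N4 in the imine and C6-C8 in the enamine. The new carbon-carbon bond, C8-C9, forms between the imine carbon and the enamine carbon that bears the hydrogen. The new carbon-nitrogen bond, C6-N4, forms between the imine nitrogen and the enamine carbon that bears the amino group. C6-C8 drops to a single bond, and C9-N4 drops to a single bond. At the saddle point, C6, C8, C9 and N4 form a ring of four atoms. The product `C[CH:8]1[C:9](C)(C)[NH:4][C:6]1(C)N` is an azetidine, with a new saturated ring of four atoms in which C9 bears two methyl groups, C8 a methyl group and a hydrogen, N4 a hydrogen, and C6 a methyl group and two nitrogen atoms, N4 and that of the amino group.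

Counted from the separated molecules: electronic energies, gas phase, geometries from B3LYP-D3(BJ)/def2-SVP throughout. This step's barrier reads 48.6 kcal/mol at B3LYP-D3(BJ)/def2-SVP and 50.7 kcal/mol at ωB97M-V/def2-TZVP, a move by +2.1 kcal/mol. For that change the class's median is +2.7 kcal/mol over 85 steps computed alike; eight of ten lie between +1.2 kcal/mol and +4.6 kcal/mol; this step lies inside that span. For a next step computed alike expect the barrier at ωB97M-V/def2-TZVP within 1.9 kcal/mol of its barrier at B3LYP-D3(BJ)/def2-SVP plus the class's median: in the class itself that held for eight of ten or more of the steps. With nothing added this step's barriers at B3LYP-D3(BJ)/def2-SVP and at ωB97M-V/def2-TZVP lie 2.1 kcal/mol apart; adding the median gives 51.3 kcal/mol and leaves 0.6 kcal/mol: within the allowance. The 85 steps counted include this step.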